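`C/[CH:4]=[N+:7](/C)[O-:8].CC1(C)CC(C)(C)[C:2]1=[S:1]`

Let us take this slowly and begin with what is drawn on the board. One partner has C4 doubly bonded to N7, and C4 carries a methyl group and one hydrogen. N7 carries its own methyl group and O8, with a formal positive charge on N7 and a formal negative charge on O8. In the other partner, C2 is doubly bonded to S1 and sits in a four-membered ring. Each of the two ring carbons next to C2 carries two methyl groups, and the remaining ring carbon is a methylene group.

Written out, the step is `C/[CH:4]=[N+:7](/C)[O-:8].CC1(C)CC(C)(C)[C:2]1=[S:1]>>CC1(C)CC(C)(C)[C:2]12[O:8][N:7](C)[C@H:4](C)[S:1]2`.

As drawn, from left to right, this step is a 1,3-dipolar cycloaddition of a nitrone to a thiocarbonyl group.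

Now we read the changes off the drawing. Two bonds form, C4-S1 and O8-C2. C4-N7 drops to a single bond, and S1-C2 drops to a single bond. On the right-hand side, S1, C2, O8, N7 and C4 make up a new five-membered ring, and the four-membered ring is still there, so C2 belongs to both rings. The formal charges on N7 and O8 are gone from the drawing on that side. C4 now carries its methyl group, its hydrogen, S1 and N7, while C2 carries O8, S1 and its two ring neighbours.

We need two notes on the board before we walk along the path. The level is B3LYP-D3(BJ)/def2-SVP in the gas phase and the energies are given in electronic energy, unless something else is named; a barrier is counted from the complex of the two partners. By bond order is meant the Wiberg bond order in the IAO basis.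

Our eyes stay on two pairs of atoms: C4 with S1, and O8 with C2. 2% into the stretch of the path in which the bonds change, the electronic energy at B3LYP-D3(BJ)/def2-SVP in the gas phase stands at 4.1 kcal/mol above the complex of the two partners; C4-S1 is 3.02 Å long (bond order 0.05), O8-C2 is 2.72 Å long (0.07).

Where does the transition state lie? The transition state lies at 58% of the stretch of the path in which the bonds change.

How high does it stand? The calculation gives a barrier of 8.7 kcal/mol in electronic energy above the complex of the two partners at B3LYP-D3(BJ)/def2-SVP in the gas phase. Beside it we write a barrier of 9.9 kcal/mol in electronic energy above the complex of the two partners at ωB97M-V/def2-TZVP//B3LYP-D3(BJ)/def2-SVP in the gas phase.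

How far have the two forming bonds come at that saddle point? The two forming bonds have made 37% of their change in bond order at the transition state, on average: by that measure (under 40% early, over 60% late) it is early; where it lies on the way, in per cent of the stretch, is another measure.

We can add one plain statement on the shape of the whole journey. The path runs in two stages through a single transition state, with no minimum between them.

Now we go back to the same two pairs of atoms, C4 with S1 and O8 with C2. 99% into the stretch of the path in which the bonds change, the electronic energy at B3LYP-D3(BJ)/def2-SVP in the gas phase stands at 9.9 kcal/mol below the complex of the two partners; C4-S1 is 2.00 Å long (bond order 0.85), O8-C2 is 1.48 Å long (0.90). At 99% of that stretch the path is not yet at its end: the energy there lies 3.4 kcal/mol above the minimum at the product end of the path. The step comes out with a reaction energy of -13.3 kcal/mol in electronic energy between the minima at the two ends of the path at B3LYP-D3(BJ)/def2-SVP in the gas phase.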